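`[BH3-:1][NH3+:3].C/[N:5]=[CH:4]/c1ccc(Cl)cc1`

Which bonds change when the boron-nitrogen adduct meets the imine, and how high is the barrier of that step?

On one side stands the adduct. B1 carries three hydrogens, H1 among them, and is joined to N3, which also carries three hydrogens, H3 among them. As drawn, B1 bears a formal negative charge and N3 a formal positive charge. On the other side stands the imine. C4 is double-bonded to N5, N5 bears a methyl group, and C4 bears one hydrogen and a six-membered carbon ring with a chlorine atom para to the point where C4 is attached.

The step as drawn is `[BH3-:1][NH3+:3].C/[N:5]=[CH:4]/c1ccc(Cl)cc1>>[BH2:1][NH2:3].C[NH:5][CH2:4]c1ccc(Cl)cc1`.

Reading from left to right, H3-N3 breaks and H3-N5 forms, so H3 passes from N3 to N5. Likewise B1-H1 breaks and H1-C4 forms, so H1 passes from B1 to C4. C4-N5 drops to a single bond. Two bonds form and two break, and each atom of the adduct gives up one hydrogen to the imine. Counting hydrogens on the drawing, B1 and N3 hold six on the left and four on the right, while C4 goes from one hydrogen to two and N5 from none to one. The imine thus becomes the secondary amine `C[NH:5][CH2:4]c1ccc(Cl)cc1`, and the adduct becomes `[BH2:1][NH2:3]`, with the formal charges on B1 and N3 gone as drawn. The methyl group on N5, the six-membered ring and its chlorine atom stay as drawn, with no bond to them changing. All these changes belong to one step, so one saddle point separates the complex of the two partners from the products.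

Each number in a solvent rests on single points at the gas-phase geometries, in electronic energy at B3LYP-D3(BJ)/def2-SVP, and is set against the gas phase; the barrier is counted from the complex of the two partners; up to 0.5 kcal/mol counts as about the same. The calculation gives a barrier of 19.1 kcal/mol in the gas phase. In the conductor-like model acetonitrile raises the barrier by 5.0 kcal/mol and toluene raises it by 2.8 kcal/mol. In SMD acetonitrile raises the barrier by 5.7 kcal/mol and toluene raises it by 3.2 kcal/mol. For acetonitrile SMD leaves the barrier 0.7 kcal/mol above the conductor-like model's, the larger of the two gaps between the models. Charges are IAO charges. The named atoms are the boron B1, the adduct's nitrogen N3, the hydrogens H3 and H1, the imine carbon C4 and the imine nitrogen N5; at them H3-N3 and B1-H1 break, H3-N5 and H1-C4 form, and C4-N5 drops to a single bond. The named atoms bear about as much charge, whatever its sign, at the transition state as at the reactant end of the path. In every 100 steps computed alike whose named atoms bear about as much charge, signs aside, at the transition state, acetonitrile in the conductor-like model lowers the barrier in 47, raises it in 18 and leaves it about the same in 35: this step belongs to the 18 with the higher barrier; in SMD acetonitrile raises this step's barrier.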